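I begin with the drawing: `FC[C:8]#[CH:9].C[S:6][OH:2]>>C[S@:6](/[CH:9]=[CH:8]/CF)=[O:2]`. C8 carries a fluoromethyl group. C9 is the terminal carbon of the alkyne and carries one hydrogen of its own. On the other partner, S6 carries a methyl group and O2, and O2 carries H2. On the right, S6 is bonded to C9 and to O2, and the former H2 stands on C8. S6 keeps its methyl group. C8 keeps its fluoromethyl group. Five atoms take part in the drawn change: S6, O2, H2, C8 and C9.

I write down the changes. C8-H2 forms. C9-S6 forms. O2-H2 breaks. Two bonds form and one breaks. C8-C9 is drawn triple on the left and double on the right, and S6-O2 is drawn single on the left and double on the right.

The step drawn here, read from left to right, is a syn addition of a sulfenic acid to an alkyne over five centres, giving the vinyl sulfoxide.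

I fix the terms for every number I use. The setting, unless another is named: electronic energy, B3LYP-D3(BJ)/def2-SVP, the gas phase, with a barrier measured from the complex of the two partners. The charges are IAO charges and the bond orders are of Wiberg's kind, in the IAO basis.

I put my eye on H2, on C9 and on S6. Once 3% of the stretch of the path in which the bonds change lies behind, the electronic energy at B3LYP-D3(BJ)/def2-SVP in the gas phase has come to 5.7 kcal/mol above the complex of the two partners; C8-H2 measures 1.99 Å (bond order 0.06), C9-S6 measures 2.83 Å (0.09), O2-H2 measures 0.99 Å (0.80).

How high is the barrier? The climb comes out as a 12.7 kcal/mol barrier above the complex of the two partners, in electronic energy at B3LYP-D3(BJ)/def2-SVP in the gas phase. Right beside it stands a 15.6 kcal/mol barrier above the complex of the two partners, in electronic energy at ωB97M-V/def2-TZVP//B3LYP-D3(BJ)/def2-SVP in the gas phase.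

Where does the transition state lie? The transition state is reached at 51% of the stretch of the path in which the bonds change. How much of the bond change has happened there? The three forming and breaking bonds have made 35% of their change in bond order at the transition state, on average: by that measure (under 40% early, over 60% late) it is early; where it lies on the way, in per cent of the stretch, is another measure.

Now the profile as a whole. The path runs in one stage.

Do the bonds change together or one after the other? Along the path O2-H2 and C8-H2 change together. And how does C9-S6 stand beside those two at the saddle point? At the transition state, C8-H2 is less advanced than C9-S6, and at the transition state, O2-H2 is less advanced than C9-S6.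

I take the three bonds in turn. Where along the stretch does each one reach the middle of its change? C9-S6 has made half of its change by 52% of the stretch of the path in which the bonds change. C8-H2 has made half of its change by 56% of that stretch, and O2-H2 has made half of its change by 56% of that stretch.

Now I look again at H2, C9 and S6. Once 97% of the stretch of the path in which the bonds change lies behind, the electronic energy at B3LYP-D3(BJ)/def2-SVP in the gas phase has come to 14.0 kcal/mol below the complex of the two partners; C8-H2 measures 1.11 Å (bond order 0.85), C9-S6 measures 1.87 Å (0.83), O2-H2 measures 1.89 Å (0.06). At 97% of that stretch the path is not yet at its end: the energy there lies 8.4 kcal/mol above the minimum at the product end of the path. The calculation gives a -22.4 kcal/mol reaction energy between the minima at the two ends of the path, in electronic energy at B3LYP-D3(BJ)/def2-SVP in the gas phase. Oxidised sulfur needs a larger basis than def2-SVP. This step's reaction energy is better taken from ωB97M-V/def2-TZVP, which on the same geometries gives -29.6 kcal/mol.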